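Let us stand where the forecaster stood, in front of these structures: `C#Cc1ccc(N2CC[N:9](C[C@@H]3[C@H]4C=CC=CN4N=C3)CC2)cc1.[CH3:1][Br:3]>>C(#C)c1ccc(cc1)N1CC[N+:9](C[C@H]2C=NN3C=CC=C[C@H]23)([CH3:1])CC1.[Br-:3]`. It reasoned at once that two neutral partners would become a charge-separated ion pair. The drawing shows a substitution of halide by a tertiary amine.

We read the board together. In the bromomethane, C1 is bonded to Br3. N9 is one of the two nitrogens of a piperazine ring and carries a methylene group that links it to the bicyclic part. The other ring nitrogen carries an aryl ring with an ethynyl group. N9-C1 forms and C1-Br3 breaks. In the product, N9 bears a formal positive charge, and the bromide ion is the second product.

The forecaster pictured N9 attacking C1 from behind in a single displacement. It reasoned that only mutual attraction and the substrate's polarisability would stabilise the developing charges. The forecaster reasoned that N9 would be the more basic of the two ring nitrogens, because the other would be conjugated with the aryl ring. It judged that three alkyl substituents would raise the nucleophilicity of N9. It thought that an open methyl carbon and a good leaving group would help as well. The ring carbons and the branched methylene substituent were expected to work moderately against the attack. The forecaster concluded that the barrier would lie below that of a small amine. It expected C1-Br3 to be stretched well beyond its normal length in a late transition state. It expected N9-C1 to remain longer than a finished bond. The forecaster reasoned that a tertiary amine would keep this distance somewhat longer than a small amine would.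

Now we turn to the calculation. Both energies and geometries rest on OrbMol v2 (a neural network potential). Before any energy goes on the board, we agree on a convention: gas-phase free energy (298 K and 1 atm, low modes after Grimme) is meant, measured from the two partners' complex, except where stated.

We begin with the height of the saddle point, where the computation shows a barrier of 31.0 kcal/mol. The blind forecast of 17.0 kcal/mol for the barrier proved 14.0 kcal/mol too low. One initial conformer underlies the barrier.

Next we look at the saddle point itself. GFN2-xTB gave the Wiberg bond orders and the charges. In this one picture we read N9-C1 with a bond order of 0.39 at the saddle point, beside C1-Br3 with a bond order of 0.55.

We turn to the lengths, with the forming bond up on the board now. The optimised structures have N9-C1 at 1.50 Å in the path's last minimum, and they have N9-C1 measuring 1.93 Å at the saddle point. The guess of 2.12 Å for N9-C1 was 0.19 Å too long.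

That leaves the breaking bond, for which the calculation shows C1-Br3 at 1.94 Å at the path's start, and then C1-Br3 measuring 2.48 Å at the transition state. The guess of 2.47 Å for C1-Br3 lay 0.01 Å too short. The potential aims to copy ωB97M-V in def2-TZVPD.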